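How high is the barrier for `F[C:3]([CH:6]=[C:4]=[O:7])=[O:1].CO[C:10]#[CH:9]>>CO[c:10]1[o:1][c:3](F)[cH:6][c:4](=[O:7])[cH:9]1`, and what does the transition state of this step look like?

On seeing the structures, the forecaster thought that the chain from O1 through C3 and C6 to C4 would serve as the four-atom unit and that the alkyne would bring the other two atoms.

As drawn, from left to right, this step is a [4+2] cycloaddition of an alpha-oxoketene with an alkyne to a 4H-pyran-4-one.

Partner A is `[O:7]=[C:4]=[CH:6][C:3](=[O:1])F`, which bears O1, C3, C4, C6 and O7, and partner B is `[CH:9]#[C:10]OC`, which bears C9 and C10.

Keep those labels at hand, and let us read the drawing slowly. C3 carries the fluorine and is double-bonded to O1. C4 is the central carbon of the ketene and is bonded to O7 and C6. On the alkyne, C10 carries the methoxy group and C9 carries a hydrogen. Two bonds form, O1-C10 and C4-C9. The product is drawn with a six-membered ring. O7 stays outside that ring as a carbonyl oxygen. You can read all of this from the drawing, with no computer at hand.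

Now back to the forecaster's reasoning. The forecaster reasoned that C4 would be the site that attracts electrons. It argued that the fluorinated acyl group should strengthen this pull. It expected the methoxy group to push electron density onto C9 and to leave C10 poor in electrons. It inferred that C9 would attack C4 while O1 would close onto C10. The forecaster reasoned that this lopsided pairing should leave C4-C9 short and O1-C10 long at the transition state. It also reasoned that the ketene should bend easily at C4 and that the alkyne should be a strong donor. From these points it judged how high the barrier should be. It concluded that the transition state should be early, since one bond should be partly made and the other scarcely begun.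

Let us take what the calculation makes of these questions in turn, beginning with the geometry. The saddle point has C4-C9 at 2.15 Å at the transition state. The forecast of 2.15 Å for C4-C9 is exactly the calculated value and counts as a hit. The other forming bond appears as O1-C10 at 2.72 Å. On that contact, the forecast of 2.75 Å for O1-C10 is 0.03 Å longer than the calculated value and counts as a hit. The product minimum has C4-C9 at 1.47 Å at the product end of the path and O1-C10 at 1.36 Å.

Distances give us one view, and the bonding itself gives another. For that view, the charges are IAO charges and the bond orders are of Wiberg's kind, in the IAO basis, at B3LYP-D3(BJ)/def2-SVP. The saddle point carries a bond order of 0.28 for C4-C9 at the transition state and a bond order of 0.01 for O1-C10. C4-C9 has covered 25% of the way to its product bond order, and O1-C10 has covered 1% of the way to its product bond order. The two forming bonds have made 13% of their change in bond order on average. The blind forecast that the transition state would be early holds: this is an early transition state.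

Now look along the whole path. The path runs in two stages through a single transition state, with no minimum between them. As for the sequence, along the path O1-C10 lags behind C4-C9. Among the bonds already present, the optimised saddle point has a bond order of 1.16 for C3-C6 at the transition state, a bond order of 1.48 for C6-C4 and a bond order of 2.43 for C10-C9.

The frontier orbitals come next, and the calculation places the HOMO of partner B at -6.6 eV at B3LYP-D3(BJ)/def2-SVP and the LUMO of partner A at -2.3 eV at B3LYP-D3(BJ)/def2-SVP. The gap from the HOMO of partner A to the LUMO of partner B at B3LYP-D3(BJ)/def2-SVP, 9.2 eV, is larger than the gap from the HOMO of partner B to the LUMO of partner A at B3LYP-D3(BJ)/def2-SVP, 4.3 eV. Turning to the charge on each molecule, partner B has given up 0.24 e of charge at the transition state, and partner A has taken up 0.24 e of charge at the transition state.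

That leaves the energy, the part of your question we have kept for the end. Energies are given in electronic energy at ωB97M-V/def2-TZVP//B3LYP-D3(BJ)/def2-SVP in the gas phase, unless something else is named, and a barrier is counted from the complex of the two partners. For the step as a whole, the calculation arrives at a reaction energy in electronic energy between the minima at the two ends of the path at ωB97M-V/def2-TZVP//B3LYP-D3(BJ)/def2-SVP in the gas phase that comes to -50.2 kcal/mol. The climb to the saddle point comes out as a barrier of 11.9 kcal/mol in electronic energy above the complex of the two partners at ωB97M-V/def2-TZVP//B3LYP-D3(BJ)/def2-SVP in the gas phase. The blind forecast of 14.0 kcal/mol for the barrier in electronic energy above the complex of the two partners at ωB97M-V/def2-TZVP//B3LYP-D3(BJ)/def2-SVP in the gas phase lies 2.1 kcal/mol over the calculated value.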